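The bonds to be made and broken are read off the labels of the reaction `C[C@H:4](CC#N)[OH:3]>>C[C:4](CC#N)=[O:3].[H][H]`. In this step, as in every member of its class, a hydrogen-hydrogen bond forms, a carbon-hydrogen bond breaks, a hydrogen-oxygen bond breaks and a carbon-oxygen single bond becomes a double bond; the members are steps that start from one molecule, all from two public data sets and recomputed here. The class takes in which changing bonds share an atom and leaves out all else in a structure; in size the members go up to 9 non-hydrogen atoms. The reactant `C[C@@H:4]([OH:3])CC#N` is a secondary alcohol that also carries a cyano group. Its carbinol carbon, C4, is a stereocentre with four different substituents as drawn: a methyl group, a cyanomethyl group, the hydrogen H4 and the hydroxyl oxygen O3. A methylene carbon separates the cyano group from C4. O3 is bonded to C4 and to its hydroxyl hydrogen, H3. The two hydrogens that depart thus stand on neighbouring atoms, H4 on C4 and H3 on O3. The C4-H4 and O3-H3 bonds break, the new bond H4-H3 forms, and C4-O3 rises to a double bond. At the saddle point, C4, O3, H3 and H4 form a ring of four atoms. One molecule gives two products. The first is the ketone `C[C:4](=[O:3])CC#N`, whose C4 now bears a doubly bonded oxygen and is a carbonyl carbon in place of a stereocentre. The second is dihydrogen, `[H][H]`, made from H4 and H3. Geometries from B3LYP-D3(BJ)/def2-SVP; on them electronic energies in the gas phase, barriers from the minimum at the reactant end of the path. 87.3 kcal/mol at B3LYP/def2-SVP, 86.6 kcal/mol at B3LYP-D3(BJ)/def2-SVP: this step's barrier moves by -0.7 kcal/mol between the two. That move has a median of -0.5 kcal/mol in its class (106 steps computed alike) and runs from -1.0 kcal/mol to -0.3 kcal/mol in eight of ten: this step lies inside that span. In the median the class hardly moves, by -0.5 kcal/mol: what matters is the allowance; for a next step of this class computed alike, add the class's median to its barrier at B3LYP/def2-SVP and allow 0.5 kcal/mol either way for the barrier at B3LYP-D3(BJ)/def2-SVP: eight of ten or more of the counted steps lay inside. Two distances for this step: 0.7 kcal/mol between its barriers at B3LYP/def2-SVP and at B3LYP-D3(BJ)/def2-SVP as they stand, 0.2 kcal/mol once the median is added (86.8 kcal/mol): the latter is within the allowance. The 106 steps counted include this step.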